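How high is the barrier of the step `CC(=O)[C:8]([C:4](C)=[O:6])=[C:9]=[O:7].CO[C:2]#[CH:3]>>CO[c:2]1[c:9](=[O:7])[c:8](C(C)=O)[c:4](C)[o:6][cH:3]1`, and what does that number do when the kind of energy, the level of theory or the medium changes?

C9 is the central carbon of a ketene, double-bonded to O7 and to C8. C8 carries two acetyl groups, and the carbonyl carbon of one of them is C4, which bears a methyl group and the oxygen O6. The alkyne has the methoxy group on C2, and C3 carries a hydrogen. As drawn, O6-C3 and C9-C2 are the two new bonds. The ring of the product has six atoms: O6, C4, C8, C9, C2 and C3. In that ring C9 is the ketone carbon with O7, and C8 keeps the other acetyl group. As drawn, from left to right, this step is a [4+2] cycloaddition of an alpha-oxoketene with an alkyne to a 4H-pyran-4-one.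

From these structures the forecaster reasoned that the two acetyl groups on C8 should make C9 markedly electrophilic. It argued that the methoxy group should make the alkyne a good electron-rich partner. The forecaster concluded that this push should make the climb easy. For the whole step, it reasoned that two pi bonds should give way to two sigma bonds. It expected a ketene and an alkyne to become a stable conjugated ring, so the step should run strongly downhill.

The level is ωB97M-V/def2-TZVP//B3LYP-D3(BJ)/def2-SVP in the gas phase and the energies are given in electronic energy, unless something else is named; a barrier is counted from the separated molecules. The calculation gives a barrier in electronic energy above the separated molecules at ωB97M-V/def2-TZVP//B3LYP-D3(BJ)/def2-SVP in the gas phase that comes to 24.5 kcal/mol. The blind forecast of 17.0 kcal/mol for the barrier in electronic energy above the separated molecules at ωB97M-V/def2-TZVP//B3LYP-D3(BJ)/def2-SVP in the gas phase was 7.5 kcal/mol too low.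

Zero-point energy comes next, with a barrier in electronic energy with zero-point energy above the separated molecules at ωB97M-V/def2-TZVP//B3LYP-D3(BJ)/def2-SVP in the gas phase that comes to 25.5 kcal/mol. For enthalpy the calculation reaches a barrier in enthalpy above the separated molecules at ωB97M-V/def2-TZVP//B3LYP-D3(BJ)/def2-SVP in the gas phase that comes to 24.9 kcal/mol. The free energy of activation is the free-energy difference between the saddle point and the starting molecules, the quantity that belongs in a rate expression. Harmonic vibrations give a barrier in free energy (harmonic, 1 atm) above the separated molecules at ωB97M-V/def2-TZVP//B3LYP-D3(BJ)/def2-SVP in the gas phase that comes to 38.3 kcal/mol. Moving to the molar standard state, the harmonic treatment yields a barrier in free energy (harmonic, 1 M) above the separated molecules at ωB97M-V/def2-TZVP//B3LYP-D3(BJ)/def2-SVP in the gas phase that comes to 36.4 kcal/mol. Low modes after Grimme yield a barrier in free energy (low modes after Grimme, 1 atm) above the separated molecules at ωB97M-V/def2-TZVP//B3LYP-D3(BJ)/def2-SVP in the gas phase that comes to 39.0 kcal/mol. The molar standard state, with those low modes, leaves a barrier in free energy (low modes after Grimme, 1 M) above the separated molecules at ωB97M-V/def2-TZVP//B3LYP-D3(BJ)/def2-SVP in the gas phase that comes to 37.1 kcal/mol.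

Now the level of theory: the barrier in electronic energy above the separated molecules in the gas phase, always with the saddle point and the minima on both sides as optimised at B3LYP-D3(BJ)/def2-SVP, comes to 16.7 kcal/mol at B3LYP-D3(BJ)/def2-SVP, 14.7 kcal/mol at B3LYP-D3(BJ)/6-31G(d), 20.9 kcal/mol at B3LYP-D3(BJ)/def2-TZVP, 24.6 kcal/mol at M06-2X/6-311+G(d,p) and 24.5 kcal/mol at ωB97M-V/def2-TZVP. Taking the levels one by one, set against B3LYP-D3(BJ)/def2-SVP, B3LYP-D3(BJ)/6-31G(d)//B3LYP-D3(BJ)/def2-SVP lowers the barrier, counted from the separated molecules, by 2.0 kcal/mol, both in electronic energy in the gas phase. In the same comparison, set against B3LYP-D3(BJ)/def2-SVP, B3LYP-D3(BJ)/def2-TZVP//B3LYP-D3(BJ)/def2-SVP raises the barrier, counted from the separated molecules, by 4.2 kcal/mol, both in electronic energy in the gas phase. Likewise, set against B3LYP-D3(BJ)/def2-SVP, M06-2X/6-311+G(d,p)//B3LYP-D3(BJ)/def2-SVP raises the barrier, counted from the separated molecules, by 7.9 kcal/mol, both in electronic energy in the gas phase.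

Continuum solvent comes last, two models for each of two solvents: going from the gas phase to a conductor-like polarizable continuum model of acetonitrile at B3LYP-D3(BJ)/def2-SVP, in electronic energy, raises the barrier, counted from the separated molecules, by 3.0 kcal/mol, and going from the gas phase to the SMD (solvation model based on density) continuum model of acetonitrile at B3LYP-D3(BJ)/def2-SVP, in electronic energy, raises the barrier, counted from the separated molecules, by 2.8 kcal/mol. For the second solvent, going from the gas phase to a conductor-like polarizable continuum model of toluene at B3LYP-D3(BJ)/def2-SVP, in electronic energy, raises the barrier, counted from the separated molecules, by 1.6 kcal/mol, and going from the gas phase to the SMD (solvation model based on density) continuum model of toluene at B3LYP-D3(BJ)/def2-SVP, in electronic energy, raises the barrier, counted from the separated molecules, by 1.4 kcal/mol.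

The step leads on to the product. The calculation finds a reaction energy in electronic energy between the minima at the two ends of the path at ωB97M-V/def2-TZVP//B3LYP-D3(BJ)/def2-SVP in the gas phase that comes to -51.5 kcal/mol. The geometry's own level shows a reaction energy in electronic energy between the minima at the two ends of the path at B3LYP-D3(BJ)/def2-SVP in the gas phase that comes to -56.7 kcal/mol. The separated molecules show a reaction energy in electronic energy between the separate, relaxed molecules of the two sides at ωB97M-V/def2-TZVP//B3LYP-D3(BJ)/def2-SVP in the gas phase that comes to -58.0 kcal/mol. The blind forecast of -55.0 kcal/mol for the reaction energy in electronic energy between the separate, relaxed molecules of the two sides at ωB97M-V/def2-TZVP//B3LYP-D3(BJ)/def2-SVP in the gas phase was 3.0 kcal/mol too high.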